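Student: How do I read this reaction along its path, from one end to the other: `Cl[C:9]#[N+:3][N-:1]c1ccccc1.Clc1ccc([C:5]#[CH:7])cc1>>Clc1ccc(-[c:5]2[n:1](-c3ccccc3)[n:3][c:9](Cl)[cH:7]2)cc1`?

Tutor: Begin with what the drawing itself tells you, and take the left-hand reactant, `Cl[C:9]#[N+:3][N-:1]c1ccccc1`, atom by atom. C9 carries a chlorine atom and is joined to N3 by a triple bond. N3 bears the formal positive charge and stands between C9 and N1. N1 bears the formal negative charge and carries a phenyl ring. Now the other reactant, `Clc1ccc([C:5]#[CH:7])cc1`. C5 and C7 are the two ends of a carbon-carbon triple bond: C7 carries a hydrogen atom, and C5 carries a phenyl ring with a chlorine atom at its para position.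

On the right, the product `Clc1ccc(-[c:5]2[n:1](-c3ccccc3)[n:3][c:9](Cl)[cH:7]2)cc1` holds a five-membered ring made of two nitrogen atoms and three carbon atoms. Read round that ring and you meet C5, N1, N3, C9 and C7. Each group has stayed on its atom: the phenyl ring on N1, the chlorine on C9, the hydrogen on C7 and the chlorophenyl ring on C5. Two bonds form, C9-C7 and N1-C5.

As drawn, from left to right, this step is a 1,3-dipolar cycloaddition of a nitrile imine to an alkyne.

What the drawing leaves open is the path between the two sides, and we can walk it point by point. To do that we need numbers, and a word on what they mean. Energies are given in electronic energy at B3LYP-D3(BJ)/def2-SVP in the gas phase, unless something else is named, and a barrier is counted from the complex of the two partners. Bond orders are Wiberg bond orders in the IAO basis.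

Where does the transition state lie? The transition state comes at 13% of the stretch of the path in which the bonds change. Judged by how far the bond changes have come at the transition state, 12% on average (under 40% early, over 60% late), the transition state is early; the per cent of the stretch says where it lies on the way, which is another measure.

How high is that point? It is a barrier in electronic energy above the complex of the two partners at B3LYP-D3(BJ)/def2-SVP in the gas phase that comes to 6.0 kcal/mol. Right beside it stands a barrier in electronic energy above the complex of the two partners at ωB97M-V/def2-TZVP//B3LYP-D3(BJ)/def2-SVP in the gas phase that comes to 9.9 kcal/mol.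

Now take atoms C9 and C7, and with them N1 and C5, at the next point I want you to see. 26% into the stretch of the path in which the bonds change, the electronic energy at B3LYP-D3(BJ)/def2-SVP in the gas phase stands at 3.2 kcal/mol above the complex of the two partners; C9-C7 is 2.04 Å long (bond order 0.47), N1-C5 is 2.69 Å long (0.18).

Do the two new bonds change together or one after the other? Along the path N1-C5 lags behind C9-C7. In numbers, C9-C7 is half changed at 34% of the stretch of the path in which the bonds change, and N1-C5 is half changed at 69% of that stretch. The path runs in one stage.

Go back to the same four atoms, C9, C7, N1 and C5. 98% into the stretch of the path in which the bonds change, the electronic energy at B3LYP-D3(BJ)/def2-SVP in the gas phase stands at 80.3 kcal/mol below the complex of the two partners; C9-C7 is 1.45 Å long (bond order 1.23), N1-C5 is 1.46 Å long (1.13). At 98% of that stretch the path is not yet at its end: the energy there lies 22.1 kcal/mol above the minimum at the product end of the path. The calculation gives a reaction energy in electronic energy between the minima at the two ends of the path at B3LYP-D3(BJ)/def2-SVP in the gas phase that comes to -102.4 kcal/mol.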